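Look at what sits around the reacting atoms in this drawing: `CO[C:7]1=[C:5](C(F)(F)F)[CH2:8][S:9](=O)(=O)[CH2:2]1>>CO[C:7]([C:5](C(F)(F)F)=[CH2:8])=[CH2:2].O=[S:9]=O`. The ring on the left has five atoms: C7, C5, C8, S9 and C2. C7 carries the methoxy group and C5 carries the trifluoromethyl group, and these two carbons share the ring double bond. C8 and C2 are methylene carbons, and each of them is bonded to S9, the sulfur that bears two oxygens. On the right the ring is gone, and two separate molecules stand in its place. As drawn, from left to right, this step is a cheletropic loss of sulfur dioxide from a 3-sulfolene to a diene.

Which bonds must change? C8-S9 and C2-S9 break. C8-C5 rises to a double bond, and so does C7-C2. C5-C7 drops to a single bond.

Now, what would you expect from the drawing alone? The forecaster reasoned that both carbon-sulfur bonds would go in one event through a single transition state. With no intermediate on the way, the path should run in one stage.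

And which bond should move first? The forecaster pictured the departing sulfur fragment pulling electron density toward itself. The carbon skeleton would then take on the character of an allyl cation. If C8-S9 stretched first, positive character would spread over C8, C5 and C7. The methoxy group on the end atom C7 should then donate strongly into that system, and the trifluoromethyl group on the central atom C5 should do the least harm there. If C2-S9 stretched first, the methoxy group would sit on the central atom and could give little help. The forecaster concluded that C8-S9 should lengthen ahead of C2-S9.

What about the position of the transition state? The forecaster judged the reaction to be close to thermoneutral or mildly uphill. The transition state should then sit roughly midway along the path.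

And the height? The forecaster argued that the barrier would come from two sigma bonds breaking before the diene conjugation was established. It thought donor substitution would lower that barrier somewhat. The forecaster guessed a figure for the barrier as well.

Let us walk along the path with the calculation. Unless something else is named, an energy here is an electronic energy at B3LYP-D3(BJ)/def2-SVP in the gas phase, and a barrier is counted from the minimum at the reactant end of the path. Bond orders are Wiberg bond orders in the IAO basis.

How many stages does the path have? The blind forecast that the path would run in one stage holds: along the path the bonds change in one stage.

Stop at a point on the climb and look at the two carbon-sulfur bonds: at 25% of the stretch of the path in which the bonds change the electronic energy at B3LYP-D3(BJ)/def2-SVP in the gas phase is 12.0 kcal/mol above the minimum at the reactant end of the path, with C8-S9 at 2.09 Å (bond order 0.57), C2-S9 at 1.94 Å (0.65).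

Where does the transition state lie on this stretch? The transition state lies at 50% of the stretch of the path in which the bonds change. The blind forecast that the transition state would be central holds: judged by how far the bond changes have come, the transition state is central.

How high is that saddle point? The calculation finds a barrier of 17.8 kcal/mol in electronic energy above the minimum at the reactant end of the path at B3LYP-D3(BJ)/def2-SVP in the gas phase. Beside that figure stands a barrier of 31.4 kcal/mol in electronic energy above the minimum at the reactant end of the path at ωB97M-V/def2-TZVP//B3LYP-D3(BJ)/def2-SVP in the gas phase. As for the height, the blind forecast of 33.0 kcal/mol for the barrier in electronic energy above the minimum at the reactant end of the path at B3LYP-D3(BJ)/def2-SVP in the gas phase was 15.2 kcal/mol too high.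

Next, track the progress of each carbon-sulfur bond along the stretch. C8-S9 reaches half of its change at 44% of the stretch of the path in which the bonds change, and C2-S9 reaches half of its change at 56% of that stretch. On the matter of sequence, the blind forecast that C8-S9 would change before C2-S9 along the path has the numbers leaning its way: they put C8-S9 ahead, though not by enough on every measure for a firm call.

Now walk on down the far side of the saddle point. Stay with the same two bonds at the next stop: at 99% of the stretch of the path in which the bonds change the electronic energy at B3LYP-D3(BJ)/def2-SVP in the gas phase is 5.1 kcal/mol above the minimum at the reactant end of the path, with C8-S9 at 2.90 Å (bond order 0.04), C2-S9 at 2.66 Å (0.11). The point at 99% of that stretch is not the path's end: its energy stands 8.7 kcal/mol above the minimum at the product end of the path. The calculation gives a -3.6 kcal/mol reaction energy in electronic energy between the minima at the two ends of the path at B3LYP-D3(BJ)/def2-SVP in the gas phase. Oxidised sulfur needs a larger basis than def2-SVP. On the same geometries the more reliable ωB97M-V/def2-TZVP gives this step a reaction energy of +9.7 kcal/mol. In electronic energy the step is therefore uphill, not downhill.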